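`Cl/[CH:6]=[CH:3]/[CH:8]=[CH2:4].[CH2:7]=[CH2:5]`

Six carbons carry all the change, and at the saddle point they form one ring: C6, C3, C8, C4, C7, C5. I trace it on the drawing. The chlorodiene is `Cl/[CH:6]=[CH:3]/[CH:8]=[CH2:4]`. Its partner is ethene, `[CH2:7]=[CH2:5]`. The chlorine sits on C6, one end of the four-carbon chain. C4 is the other end, a plain methylene.

Which bonds must change? Two bonds form. C4-C7 is a new bond. C6-C5 is a new bond as well. That closes the cycle. Inside the chain, C4-C8 drops to a single bond. C3-C6 drops to a single bond too. Between them, C8-C3 rises to a double bond. In ethene, C7-C5 drops to a single bond. I check the result against the product, `Cl[C@H:6]1[CH:3]=[CH:8][CH2:4][CH2:7][CH2:5]1`. Chlorine still on C6, the double bond between C3 and C8, three methylene carbons in a row. Good.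

Now the energy. The saddle point and the minima on both sides were optimised at B3LYP-D3(BJ)/def2-SVP. Every other level is a single point on those geometries. One convention, said once: what follows is electronic energy at B3LYP-D3(BJ)/def2-SVP in the gas phase wherever nothing else is named, with each barrier counted from the separated molecules.

How high is the climb at the geometry's own level? I find a 15.4 kcal/mol barrier in electronic energy above the separated molecules at B3LYP-D3(BJ)/def2-SVP in the gas phase. And the energy of the whole step? It comes with a reaction energy of -50.0 kcal/mol in electronic energy between the separate, relaxed molecules of the two sides at B3LYP-D3(BJ)/def2-SVP in the gas phase.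

How does the number differ when the level is exchanged? I go through them one by one. I start with the level whose name differs only by the missing dispersion term. On the same geometries I get a 23.0 kcal/mol barrier in electronic energy above the separated molecules at B3LYP/def2-SVP//B3LYP-D3(BJ)/def2-SVP in the gas phase. Against the geometry's own level, in electronic energy in the gas phase, the change from B3LYP-D3(BJ)/def2-SVP to B3LYP/def2-SVP//B3LYP-D3(BJ)/def2-SVP raises the barrier, counted from the separated molecules, by 7.6 kcal/mol.

Next I put the dispersion term back and exchange the basis set. The result is an 18.6 kcal/mol barrier in electronic energy above the separated molecules at B3LYP-D3(BJ)/def2-TZVP//B3LYP-D3(BJ)/def2-SVP in the gas phase. For this level, in electronic energy in the gas phase, the change from B3LYP-D3(BJ)/def2-SVP to B3LYP-D3(BJ)/def2-TZVP//B3LYP-D3(BJ)/def2-SVP raises the barrier, counted from the separated molecules, by 3.2 kcal/mol. The step itself comes out with a reaction energy of -42.5 kcal/mol in electronic energy between the separate, relaxed molecules of the two sides at B3LYP-D3(BJ)/def2-TZVP//B3LYP-D3(BJ)/def2-SVP in the gas phase.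

Next a different functional name with its own basis set. Here I read a 16.9 kcal/mol barrier in electronic energy above the separated molecules at M06-2X/6-31G(d)//B3LYP-D3(BJ)/def2-SVP in the gas phase. As for the shift, in electronic energy in the gas phase, the change from B3LYP-D3(BJ)/def2-SVP to M06-2X/6-31G(d)//B3LYP-D3(BJ)/def2-SVP raises the barrier, counted from the separated molecules, by 1.5 kcal/mol.

One level remains. It has a 21.4 kcal/mol barrier in electronic energy above the separated molecules at ωB97M-V/def2-TZVP//B3LYP-D3(BJ)/def2-SVP in the gas phase. Set beside the starting value, in electronic energy in the gas phase, the change from B3LYP-D3(BJ)/def2-SVP to ωB97M-V/def2-TZVP//B3LYP-D3(BJ)/def2-SVP raises the barrier, counted from the separated molecules, by 6.0 kcal/mol.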